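The question is how high the barrier of the step `c1cc(Cl)c(cc1)C[N:3](CCC[CH2:2][Br:6])[C@@H](COC)COc1c2ccncc2ccc1>>[C@H](COC)(COc1cccc2c1ccnc2)[N+:3]1(Cc2c(Cl)cccc2)[CH2:2]CCC1.[Br-:6]` stands and how long its two changing bonds are at the saddle point. The forecaster could see the structures, the bonds that change, the level and the medium, but it could see no number of the calculation.

The step is a displacement of bromide by an amine of the same chain, which closes a ring.

The reactant carries on N3 a chlorobenzyl group, a branched carbon and a chain of four carbons, and the terminal carbon of that chain is C2, which bears Br6. The branched carbon also bears a methoxymethyl group and a methylene linked through oxygen to an isoquinoline. N3-C2 forms and C2-Br6 breaks. The product is a cation with a five-membered ring, and a bromide anion goes with it.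

From these structures the forecaster reasoned that a neutral molecule must separate charge to give a cation and an anion. It reasoned that the developing ions should make the step much harder in the gas phase. The forecaster thought that bromide could draw stabilisation only from the growing positive charge on the ammonium centre and from weak contacts with nearby hydrogens. It judged that several features should help: bromide as a good leaving group, a primary carbon at C2, and a five-membered closure at small entropy cost. It argued that the nitrogen should be fairly nucleophilic, but that the benzyl and ether substituents should trim its donor strength a little. The forecaster concluded that the advantage of closing within one molecule should offset much of the cost of charge separation. It guessed one figure for the barrier from this balance. For the transition state the forecaster reasoned that a poorly stabilised ion pair should mean a strongly stretched C2-Br6 and a fairly short N3-C2.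

The origin of structures and energies is OrbMol v2, a neural network potential. Barriers count from the minimum at the start of the path, in gas-phase free energy (1 atm, 298 K, low modes after Grimme).

The ring closure comes out with a barrier of 28.7 kcal/mol. The blind guess of 24.0 kcal/mol for the barrier lies 4.7 kcal/mol under the calculated value. Across the whole step the calculation reports a reaction energy that comes to 8.3 kcal/mol between the two end minima, with the products together as an ion pair. One starting conformer stands behind the barrier.

Now the transition state itself. GFN2-xTB yielded the Wiberg bond orders. The saddle point shows C2-Br6 with a bond order of 0.50 in the transition state and N3-C2 with a bond order of 0.36.

What of the lengths? In the reactant the computation returns C2-Br6 of length 1.96 Å at the start of the path, and the computed saddle point has C2-Br6 measuring 2.58 Å at the transition state. The forecast of 2.60 Å for C2-Br6 is 0.02 Å longer than the calculated value. Turning to the new bond, the product has an N3-C2 distance of 1.53 Å at the product end, and the saddle point has an N3-C2 separation of 2.01 Å at the saddle. The forecast of 2.05 Å for N3-C2 is 0.04 Å longer than the calculated value. The potential aims to copy ωB97M-V/def2-TZVPD. The uphill reaction energy belongs to the gas phase. A polar solvent stabilises the ammonium and bromide ions, and there such a ring closure runs downhill.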